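The forecaster thought at once of a ring-closing addition between a four-carbon chain and a double bond. I keep that in mind and read the drawing myself before going on.

Partner A is `[CH2:8]=[CH:2]/[CH:6]=[CH:5]/Cl`, which bears C2, C5, C6 and C8, and partner B is `O=C/[CH:1]=[CH:3]/C(F)(F)F`, which bears C1 and C3. The whole step is `Cl/[CH:5]=[CH:6]/[CH:2]=[CH2:8].O=C/[CH:1]=[CH:3]/C(F)(F)F>>O=C[C@H:1]1[C@H:5](Cl)[CH:6]=[CH:2][CH2:8][C@@H:3]1C(F)(F)F`. Chlorine sits on C5. C8 is the methylene end of the same chain. On the other molecule, C1 carries the aldehyde group and C3 carries the trifluoromethyl group. Two bonds form: C8-C3 closes, and C5-C1 closes. C2-C6 rises to a double bond. C8-C2 drops to a single bond, and so do C6-C5 and C3-C1. The product is a six-membered ring with one double bond left in it. That much is plain from the structures.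

Now the forecast, briefly. The forecaster reasoned that the aldehyde and the trifluoromethyl group both pull density out of the double bond of partner B. It reasoned that chlorine perturbs partner A only weakly, so that C8 should be the more nucleophilic end. The forecaster expected C8 to pair with C3, the carbon remote from the carbonyl, and expected that contact to be the shorter of the two. The substituents on C3 and C5 were expected to stretch both partial bonds and to cost some energy. The exo arrangement was expected to forgo some stabilisation, so the barrier should be moderate rather than very low. The forecaster argued that the release of energy should be strong and the forming bonds still long, so the saddle point should come early.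

I go to the geometry. In the optimised saddle point, where the reacting atoms form a ring of six atoms, I find a C8-C3 distance of 2.07 Å at the transition state. On that contact, the forecast of 2.19 Å for C8-C3 came out 0.12 Å too long, which counts as a hit. The other closing contact shows a C5-C1 distance of 2.55 Å. The forecast of 2.42 Å for C5-C1 came out 0.13 Å too short, which counts as a hit.

Next question: how far along are these bonds? One convention is needed here: by bond order is meant the Wiberg bond order in the IAO basis, by charge the IAO charge, at B3LYP-D3(BJ)/def2-SVP. Then C8-C3 has covered 44% of the way to its product bond order at the transition state, and C5-C1 has covered 22% of the way to its product bond order. The mean is worth stating: on average the two forming bonds stand at 33% of their change in bond order. As to the place of the saddle point on the path, the blind forecast that the transition state would be early holds: the saddle point is early.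

What moves at the top? The structure has a single imaginary frequency of 395i cm-1, and C8-C3 makes up 78% of the stretching of the two forming bonds in the imaginary mode. Charge also shifts between the molecules: partner A has given up 0.17 e of charge at the transition state.

Only the energies remain. I fix the convention before any of them: what follows is electronic energy at ωB97M-V/def2-TZVP on geometries from B3LYP-D3(BJ)/def2-SVP in the gas phase wherever nothing else is named, with each barrier counted from the separated molecules. The ring closure comes with a -48.0 kcal/mol reaction energy in electronic energy between the separate, relaxed molecules of the two sides at ωB97M-V/def2-TZVP//B3LYP-D3(BJ)/def2-SVP in the gas phase. I split the climb into its parts: the 16.5 kcal/mol of electronic energy to distort partner A, the 11.6 kcal/mol of electronic energy to distort partner B and the electronic interaction energy of -22.4 kcal/mol between them add up to the barrier of 5.7 kcal/mol in electronic energy above the separated molecules at B3LYP-D3(BJ)/def2-SVP in the gas phase. The height I really want is the next one. The calculation finds a barrier of 14.0 kcal/mol in electronic energy above the separated molecules at ωB97M-V/def2-TZVP//B3LYP-D3(BJ)/def2-SVP in the gas phase. Against that figure, the blind forecast of 17.5 kcal/mol for the barrier in electronic energy above the separated molecules at ωB97M-V/def2-TZVP//B3LYP-D3(BJ)/def2-SVP in the gas phase came out 3.5 kcal/mol too high.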